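`C/[CH:6]=[CH:2]/[CH:4]=[CH:8]/C.c1cc(C[CH:3]=[O:7])co1`

What exactly is "the barrier" of this step, when one saddle point can be quoted as several numbers?

Begin with the ring of six reacting atoms, C6, C2, C4, C8, O7 and C3, in this step: `C/[CH:6]=[CH:2]/[CH:4]=[CH:8]/C.c1cc(C[CH:3]=[O:7])co1>>C[C@H:6]1[CH:2]=[CH:4][C@@H:8](C)[O:7][C@@H:3]1Cc1ccoc1`. As drawn, from left to right, this step is a hetero-Diels-Alder reaction of a diene with a heterodienophile. Now read the two sides against each other, atom by atom. On the left, C6, C2, C4 and C8 form an open chain of alternating double and single bonds, with a methyl group on each end. C3 and O7 form the carbonyl of the second molecule, and C3 carries a methylene link to the furan ring. On the right, all six atoms stand in one ring. Two bonds form: C6-C3 is one new bond, and C8-O7 is the other. C3-O7 drops to a single bond. C6-C2 drops to a single bond, C4-C8 drops to a single bond, and C2-C4 rises to a double bond. Between the two sides stands one saddle point, and its shape is exo.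

So what is still open? How high does that saddle point stand? How far does its number move when the energy is taken at another level on the same structures? What happens to it when a continuum solvent is added? And where does the path end?

Throughout, the level is ωB97M-V/def2-TZVP//B3LYP-D3(BJ)/def2-SVP in the gas phase, the energies are given in electronic energy and a barrier is counted from the separated molecules, unless something else is named. On those terms, the step has a barrier of 23.4 kcal/mol in electronic energy above the separated molecules at ωB97M-V/def2-TZVP//B3LYP-D3(BJ)/def2-SVP in the gas phase. That is one correct answer, and there are others beside it.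

Now hold the structures still and change only the method. Keeping the structures of the saddle point and of the minima on both sides as B3LYP-D3(BJ)/def2-SVP gave them, the barrier in electronic energy above the separated molecules in the gas phase is 18.3 kcal/mol at B3LYP-D3(BJ)/def2-SVP, 16.6 kcal/mol at PBE0-D3(BJ)/def2-SVP, 19.4 kcal/mol at PBE0-D3(BJ)/def2-TZVP, 21.4 kcal/mol at ωB97X-D/def2-SVP and 23.4 kcal/mol at ωB97M-V/def2-TZVP. Each of these can be read against the level that supplied the structures. To begin, in electronic energy in the gas phase, the change from B3LYP-D3(BJ)/def2-SVP to PBE0-D3(BJ)/def2-SVP//B3LYP-D3(BJ)/def2-SVP lowers the barrier, counted from the separated molecules, by 1.7 kcal/mol. Next, in electronic energy in the gas phase, the change from B3LYP-D3(BJ)/def2-SVP to PBE0-D3(BJ)/def2-TZVP//B3LYP-D3(BJ)/def2-SVP raises the barrier, counted from the separated molecules, by 1.1 kcal/mol. For the third comparison, in electronic energy in the gas phase, the change from B3LYP-D3(BJ)/def2-SVP to ωB97X-D/def2-SVP//B3LYP-D3(BJ)/def2-SVP raises the barrier, counted from the separated molecules, by 3.1 kcal/mol.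

The solvent comes last, with two continuum models for each of two solvents. At B3LYP-D3(BJ)/def2-SVP, in electronic energy, a conductor-like polarizable continuum model of acetonitrile in place of the gas phase raises the barrier, counted from the separated molecules, by 1.8 kcal/mol. With the second model, at B3LYP-D3(BJ)/def2-SVP, in electronic energy, the SMD (solvation model based on density) continuum model of acetonitrile in place of the gas phase raises the barrier, counted from the separated molecules, by 2.6 kcal/mol. Turning to the other solvent, at B3LYP-D3(BJ)/def2-SVP, in electronic energy, a conductor-like polarizable continuum model of toluene in place of the gas phase moves the barrier, counted from the separated molecules, by 1.0 kcal/mol: the two values count as about the same. With its second model, at B3LYP-D3(BJ)/def2-SVP, in electronic energy, the SMD (solvation model based on density) continuum model of toluene in place of the gas phase raises the barrier, counted from the separated molecules, by 2.1 kcal/mol.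

That leaves the end of the path. The step has a reaction energy that comes to -20.4 kcal/mol in electronic energy between the minima at the two ends of the path at B3LYP-D3(BJ)/def2-SVP in the gas phase. The path also shows a reaction energy that comes to -23.8 kcal/mol in electronic energy between the minima at the two ends of the path at ωB97M-V/def2-TZVP//B3LYP-D3(BJ)/def2-SVP in the gas phase.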